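One position varies in this series: the substituent on the methylene carbon of a terminal alkyne, tried as fluoro, difluoromethyl, trifluoromethoxy and trifluoromethyl. The azide partner is the same throughout, `[N-]=[N+]=Nc1c(F)c(F)c(F)c(F)c1F`, and the fluoro member supplies the alkyne `C#CCF`. Its reaction as drawn is `Fc1c(F)c(F)c([N:4]=[N+:1]=[N-:6])c(F)c1F.FC[C:3]#[CH:7]>>FC[c:3]1[n:4](-c2c(F)c(F)c(F)c(F)c2F)[n:1][n:6][cH:7]1`.

All four members share this change of bonding. N4, the azide nitrogen that carries the pentafluorophenyl ring, joins C3, the alkyne carbon that carries the methylene. The terminal nitrogen N6 joins C7, the alkyne carbon that carries hydrogen. N4-C3 and N6-C7 are the two bonds that form, and neither partner loses an atom. The product of every member has a five-membered ring of three nitrogens and two carbons, with the aryl ring on one nitrogen and the substituted methylene on the neighbouring carbon.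

The members differ beyond that methylene. The atom bonded to it is fluorine in the fluoro member, oxygen in the trifluoromethoxy member `[CH:7]#[C:3]COC(F)(F)F`, and carbon in the difluoromethyl member `[CH:7]#[C:3]CC(F)F` and the trifluoromethyl member `[CH:7]#[C:3]CC(F)(F)F`. In every case the methylene stands between the varied group and C3, and none of the group's atoms is drawn in a bond that forms. The two carbon-linked members make a pair, differing by one hydrogen against one fluorine on the outer carbon. The trifluoromethoxy member places an oxygen between the methylene and a carbon with three fluorines.

How high is the barrier in each member, and does a change beyond the methylene reach it at all? What follows is electronic energy at ωB97M-V/def2-TZVP on geometries from B3LYP-D3(BJ)/def2-SVP in the gas phase, with each barrier counted from the separated molecules, wherever nothing else is named. The calculation places the four members in rising order of the barrier in electronic energy above the separated molecules at ωB97M-V/def2-TZVP//B3LYP-D3(BJ)/def2-SVP in the gas phase: the trifluoromethoxy member, 14.1 kcal/mol; the fluoro member, 15.2 kcal/mol; the difluoromethyl member, 16.9 kcal/mol, and the trifluoromethyl member, 16.9 kcal/mol, about the same. The spread is a range of 2.8 kcal/mol between the lowest and the highest value of the barrier in electronic energy above the separated molecules at ωB97M-V/def2-TZVP//B3LYP-D3(BJ)/def2-SVP in the gas phase in the series.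

Does the reaction energy change from member to member alongside the barrier? Here the members stand in rising order of the reaction energy in electronic energy between the separate, relaxed molecules of the two sides at ωB97M-V/def2-TZVP//B3LYP-D3(BJ)/def2-SVP in the gas phase: the trifluoromethoxy member, -73.9 kcal/mol; the fluoro member, -72.3 kcal/mol, and the difluoromethyl member, -72.2 kcal/mol, and the trifluoromethyl member, -71.9 kcal/mol, about the same.

The geometry of the transition state is the next question. For what comes next, charges are IAO charges and bond orders are Wiberg bond orders in the IAO basis, at B3LYP-D3(BJ)/def2-SVP. The transition state is early in all four members. What are the lengths of the two new bonds at that point? In the pair with fluorine or oxygen on the methylene, N6-C7 at the transition state of the fluoro member, 2.09 Å, is shorter than N4-C3, 2.24 Å, and N6-C7 at the transition state of the trifluoromethoxy member, 2.09 Å, is shorter than N4-C3, 2.24 Å. In the carbon-linked pair, N6-C7 at the transition state of the difluoromethyl member, 2.07 Å, is shorter than N4-C3, 2.27 Å, and N6-C7 at the transition state of the trifluoromethyl member, 2.06 Å, is shorter than N4-C3, 2.28 Å.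

C3 is the reacting carbon nearest to the varied group. Which charge does it carry, member by member? The optimised structures have -0.02 e on C3 at the transition state of the fluoro member and -0.03 e on C3 at the transition state of the trifluoromethoxy member. The carbon-linked pair has 0.00 e on C3 at the transition state of the difluoromethyl member and 0.00 e on C3 at the transition state of the trifluoromethyl member.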